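`O=[c:3]1[o:2][c:9](-c2ccc(-c3ccc(F)cc3)o2)[n:6][s:8]1`

On C3 of `O=[c:3]1[o:2][c:9](-c2ccc(-c3ccc(F)cc3)o2)[n:6][s:8]1` sits an exocyclic carbonyl oxygen, and on C9 sits a furan ring, attached through a carbon next to the furan oxygen. The furan carbon on the other side of that oxygen bears a para-fluorophenyl group. The step as drawn is `O=[c:3]1[o:2][c:9](-c2ccc(-c3ccc(F)cc3)o2)[n:6][s:8]1>>O=[C:3]=[O:2].Fc1ccc(-c2ccc([C:9]#[N+:6][S-:8])o2)cc1`. As drawn, from left to right, this step is a loss of carbon dioxide from a 1,3,4-oxathiazol-2-one to a nitrile sulfide. The central heterocycle of the reactant has five ring atoms: two carbons, one oxygen, one nitrogen and one sulfur. In this ring, O2 links C3 to C9, C9 is double-bonded to N6, N6 is bonded to S8, and S8 closes the ring at C3. The product side holds two separate molecules. One is carbon dioxide, `O=[C:3]=[O:2]`, made up of C3, O2 and the carbonyl oxygen. The other is the nitrile sulfide `Fc1ccc(-c2ccc([C:9]#[N+:6][S-:8])o2)cc1`, with the furan on C9, a formal positive charge on N6 and a formal negative charge on S8. C9-O2 breaks, and S8-C3 breaks. C3-O2 rises to a double bond, and C9-N6, a double bond in the ring, becomes a triple bond. No bond forms between atoms that are unbonded in the reactant. A reaction energy is the difference between the separate, relaxed molecules of the two sides; electronic energies in the gas phase are used throughout; both levels are run on one set of geometries, from B3LYP-D3(BJ)/def2-SVP. For this step the calculation gives a reaction energy of 13.3 kcal/mol at B3LYP-D3(BJ)/def2-SVP and of 21.9 kcal/mol at ωB97M-V/def2-TZVP; the shift is +8.6 kcal/mol. Over 261 counted steps of this class, the shift has a median of +7.5 kcal/mol, eight of ten from +6.1 kcal/mol to +9.0 kcal/mol; this step is among those counted and lies inside that span. With a further step of this class in hand, add 7.5 kcal/mol to its reaction energy at B3LYP-D3(BJ)/def2-SVP to estimate the one at ωB97M-V/def2-TZVP, usually to within 1.5 kcal/mol, as far as that span reaches from the median; what the margin covers is the shift's spread among the counted steps, not the error of either level. Applied to this step, the rule turns 13.3 kcal/mol into 20.8 kcal/mol (plus 7.5 kcal/mol), against 21.9 kcal/mol at ωB97M-V/def2-TZVP; 1.1 kcal/mol apart, inside the margin.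

How often such an estimate holds was counted on some computed cases of the class; for further cases it may hold less often.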